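The reaction as drawn is `c1ccc(-[c:8]2nc[cH:1][n:9][n:3]2)cc1.C[C:6]#[C:5]Br>>C[c:6]1[cH:1]cn[c:8](-c2ccccc2)[c:5]1Br.[N:9]#[N:3]`. The ring of `c1ccc(-[c:8]2nc[cH:1][n:9][n:3]2)cc1` has six members, three of them nitrogen. A phenyl group stands on C8, whose ring neighbours are N3 and a further nitrogen. C1 carries a hydrogen and is bonded to N9, and N9 is bonded to N3. In `C[C:6]#[C:5]Br` the methyl group stands on C6 and the bromine on C5. The bonds C8-C5 and C1-C6 form, while C8-N3 and N9-C1 break. Atoms N3 and N9 leave as `N#N`, and the remaining atoms make up the ring of `Cc1ccnc(-c2ccccc2)c1Br`.

The step drawn here, read from left to right, is a Diels-Alder reaction of a triazine or pyridazine with an alkyne in which dinitrogen leaves in the same kinetic step. From the saddle point the path followed at this level leads down to the aromatic ring and N2 and passes the bicyclic adduct's geometry without stopping at a minimum.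

From the structures one would expect the ring to be the electron-poor partner. The forecaster reasoned that the three ring nitrogens would pull density out of the ring carbons, so that the alkyne would have to supply it. The forecaster judged that the methyl group would help a little and that the bromine would both withdraw and donate, and it concluded that the alkyne would be weakly activated. The phenyl group on C8 was expected to push the barrier up slightly. For the overall energy, the forecaster reasoned that a pyridine ring and the strong triple bond of dinitrogen would replace a weakly aromatic ring and an alkyne pi bond, and that this trade would make the step run downhill.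

To put numbers on the step, a convention is needed: barriers are counted from the separated molecules; unless something else is named they are given in electronic energy, in the gas phase, at ωB97M-V/def2-TZVP//B3LYP-D3(BJ)/def2-SVP. The calculation gives a barrier of 25.2 kcal/mol in electronic energy above the separated molecules at ωB97M-V/def2-TZVP//B3LYP-D3(BJ)/def2-SVP in the gas phase. The blind forecast of 29.0 kcal/mol for the barrier in electronic energy above the separated molecules at ωB97M-V/def2-TZVP//B3LYP-D3(BJ)/def2-SVP in the gas phase lies 3.8 kcal/mol over the calculated value.

The same saddle point carries other numbers once vibrations enter the count. The next kind of energy brings a barrier of 25.8 kcal/mol in electronic energy with zero-point energy above the separated molecules at ωB97M-V/def2-TZVP//B3LYP-D3(BJ)/def2-SVP in the gas phase. One step further stands a barrier of 25.3 kcal/mol in enthalpy above the separated molecules at ωB97M-V/def2-TZVP//B3LYP-D3(BJ)/def2-SVP in the gas phase. Then comes a barrier of 38.4 kcal/mol in free energy (harmonic, 1 atm) above the separated molecules at ωB97M-V/def2-TZVP//B3LYP-D3(BJ)/def2-SVP in the gas phase. The treatment of low modes after Grimme gives each vibration an entropy between that of a harmonic oscillator and that of a free rotor, closer to the rotor the softer the vibration, while zero-point energy and enthalpy stay harmonic. With that treatment the figure is a barrier of 39.1 kcal/mol in free energy (low modes after Grimme, 1 atm) above the separated molecules at ωB97M-V/def2-TZVP//B3LYP-D3(BJ)/def2-SVP in the gas phase. A change of standard state brings a barrier of 36.5 kcal/mol in free energy (harmonic, 1 M) above the separated molecules at ωB97M-V/def2-TZVP//B3LYP-D3(BJ)/def2-SVP in the gas phase. Its counterpart with the softened modes is a barrier of 37.2 kcal/mol in free energy (low modes after Grimme, 1 M) above the separated molecules at ωB97M-V/def2-TZVP//B3LYP-D3(BJ)/def2-SVP in the gas phase.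

The two partners also form a complex, and that minimum is a second place to start the count. From there the calculation has a barrier of 31.1 kcal/mol in electronic energy above the complex of the two partners at ωB97M-V/def2-TZVP//B3LYP-D3(BJ)/def2-SVP in the gas phase. The matching free-energy figure is a barrier of 34.7 kcal/mol in free energy (harmonic, 1 M) above the complex of the two partners at ωB97M-V/def2-TZVP//B3LYP-D3(BJ)/def2-SVP in the gas phase.

Where the step leads is the last question. The geometry level has a reaction energy of -91.8 kcal/mol in electronic energy between the minima at the two ends of the path at B3LYP-D3(BJ)/def2-SVP in the gas phase. The path closes with a reaction energy of -97.3 kcal/mol in electronic energy between the minima at the two ends of the path at ωB97M-V/def2-TZVP//B3LYP-D3(BJ)/def2-SVP in the gas phase. The step shows a reaction energy of -100.8 kcal/mol in electronic energy between the separate, relaxed molecules of the two sides at ωB97M-V/def2-TZVP//B3LYP-D3(BJ)/def2-SVP in the gas phase. The blind forecast of -76.0 kcal/mol for the reaction energy in electronic energy between the separate, relaxed molecules of the two sides at ωB97M-V/def2-TZVP//B3LYP-D3(BJ)/def2-SVP in the gas phase lies 24.8 kcal/mol over the calculated value.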